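In `[N-:6]=[N+:4]=[CH:3]c1ccccc1` the carbon C3 carries a phenyl group and a hydrogen and is joined to N4, which bears the formal positive charge; the terminal N6 bears the negative one. In `C/[CH:8]=[CH:9]/C=O` C8 carries a methyl group and C9 the aldehyde group. Two bonds form, C3-C9 and N6-C8, and the reacting atoms make a ring of five atoms at the transition state, where the aldehyde's carbonyl group lies s-trans to the reacting C8-C9 double bond; the product is `C[C@@H]1N=N[C@H](c2ccccc2)[C@H]1C=O`.

The forecaster reasoned that the aldehyde group would bring down the empty orbital of the alkene and that the phenyl group would spread charge at the saddle point, so that the climb should stay small. The forecaster argued that pi bonds would be traded for sigma bonds in a ring with scant penalty, and it reasoned that the lost conjugation on both partners would trim the energy released.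

For the energies, the level is ωB97M-V/def2-TZVP//B3LYP-D3(BJ)/def2-SVP in the gas phase and the energies are given in electronic energy, unless something else is named; a barrier is counted from the separated molecules. The saddle point then stands as a 13.5 kcal/mol barrier in electronic energy above the separated molecules at ωB97M-V/def2-TZVP//B3LYP-D3(BJ)/def2-SVP in the gas phase. On this height, the blind forecast of 13.0 kcal/mol for the barrier in electronic energy above the separated molecules at ωB97M-V/def2-TZVP//B3LYP-D3(BJ)/def2-SVP in the gas phase was 0.5 kcal/mol too low, which counts as a hit. The two sides of the equation are linked by a reaction energy in electronic energy between the separate, relaxed molecules of the two sides at ωB97M-V/def2-TZVP//B3LYP-D3(BJ)/def2-SVP in the gas phase that comes to -32.6 kcal/mol. The blind forecast of -38.0 kcal/mol for the reaction energy in electronic energy between the separate, relaxed molecules of the two sides at ωB97M-V/def2-TZVP//B3LYP-D3(BJ)/def2-SVP in the gas phase was 5.4 kcal/mol too low.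

The same saddle point carries other numbers once the kind of energy changes. Zero-point energy is the vibrational energy that a molecule keeps even in its lowest vibrational state. With it included, the calculation has a 14.9 kcal/mol barrier in electronic energy with zero-point energy above the separated molecules at ωB97M-V/def2-TZVP//B3LYP-D3(BJ)/def2-SVP in the gas phase. The thermal step beyond that leads to a 14.3 kcal/mol barrier in enthalpy above the separated molecules at ωB97M-V/def2-TZVP//B3LYP-D3(BJ)/def2-SVP in the gas phase. In the harmonic treatment the step shows a 27.5 kcal/mol barrier in free energy (harmonic, 1 atm) above the separated molecules at ωB97M-V/def2-TZVP//B3LYP-D3(BJ)/def2-SVP in the gas phase. A change of the standard state leaves a 25.6 kcal/mol barrier in free energy (harmonic, 1 M) above the separated molecules at ωB97M-V/def2-TZVP//B3LYP-D3(BJ)/def2-SVP in the gas phase. With the low modes handled after Grimme, the value is a 26.7 kcal/mol barrier in free energy (low modes after Grimme, 1 M) above the separated molecules at ωB97M-V/def2-TZVP//B3LYP-D3(BJ)/def2-SVP in the gas phase.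

The starting point of the count is the remaining choice. The two partners form a complex on the way to the saddle point, and from that complex the computed climb is a 19.4 kcal/mol barrier in electronic energy above the complex of the two partners at ωB97M-V/def2-TZVP//B3LYP-D3(BJ)/def2-SVP in the gas phase. From the same complex the step has a 23.1 kcal/mol barrier in free energy (harmonic, 1 M) above the complex of the two partners at ωB97M-V/def2-TZVP//B3LYP-D3(BJ)/def2-SVP in the gas phase.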